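On seeing `COC(=O)[N-:3]/[N+:5](C)=[N:4]/C.C[C:8]#[CH:7]>>COC(=O)[N:3]1[N:5](C)[N:4](C)[C:8](C)=[CH:7]1`, the forecaster thought of N3 as the nucleophilic end of the dipole. The step drawn here, read from left to right, is a 1,3-dipolar cycloaddition of an azimine to an alkyne. Partner A is `C/[N:4]=[N+:5](\C)[N-:3]C(=O)OC`, which bears N3, N4 and N5, and partner B is `[CH:7]#[C:8]C`, which bears C7 and C8.

As drawn, N3 carries the formal negative charge and the methoxycarbonyl group, N5 carries the formal positive charge and a methyl group, and N4 carries the second methyl group. In partner B, C8 bears a methyl group and C7 bears the hydrogen. The product holds a five-membered ring of three nitrogen atoms and two carbon atoms. N3-C7 and N4-C8 are the new bonds that close it, and N4-N5 drops to a single bond. N5 stays in the middle of the chain with its methyl group, and C7 and C8 keep a double bond in the ring.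

The forecaster reasoned that the negative charge sat on N3 and that the methoxycarbonyl group drained it only partly. It reasoned that the methyl group on C8 would push electron density toward C7 and would make C8 the harder carbon to approach. The forecaster expected N3-C7 to be the shorter of the two forming bonds at the transition state. N4-C8 should be the longer one, since it joins a less nucleophilic nitrogen to the more substituted carbon.

The forecaster thought of azimines as reactive dipoles with small gaps to simple alkynes. Such a dipole should add with some ease. The forecaster judged that the unactivated alkyne would work against that ease, and it guessed a barrier from the balance of the two. The forecaster argued that the addition would be strongly exothermic, with two nitrogen-carbon sigma bonds replacing an alkyne pi bond and the delocalized dipole. It concluded that the transition state should come early, with long forming bonds.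

The calculation has to settle three things: the lengths of the two new bonds at the saddle point, the position of the transition state along the path, and the height of the barrier.

What does the reacting pair look like at the saddle point? The path runs in one stage, and the saddle point carries a single imaginary frequency of 371i cm-1. Of the stretching of the two forming bonds in the imaginary mode, N4-C8 makes up 52%. The optimised structure has an N4-C8 distance of 2.24 Å at the transition state. The forecast of 2.42 Å for N4-C8 was 0.18 Å too long. The other new bond comes in at an N3-C7 distance of 2.07 Å. The forecast of 2.20 Å for N3-C7 was 0.13 Å too long, which counts as a hit. For scale, the product has an N4-C8 distance of 1.41 Å at the product end of the path and an N3-C7 distance of 1.43 Å.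

Bond orders speak to the position of the saddle point. The charges are IAO charges and the bond orders are of Wiberg's kind, in the IAO basis, at B3LYP-D3(BJ)/def2-SVP. The two new bonds show a bond order of 0.31 for N4-C8 at the transition state and a bond order of 0.35 for N3-C7. Beside them stand a bond order of 1.37 for N4-N5 and a bond order of 2.46 for C8-C7. N4-C8 has covered 28% of the way to its product bond order, and N3-C7 has covered 34% of the way to its product bond order. On average the two forming bonds stand at 31% of their change in bond order. The blind forecast that the transition state would be early holds: the transition state is early.

What remains is the energy. Energies are given in electronic energy at ωB97M-V/def2-TZVP//B3LYP-D3(BJ)/def2-SVP in the gas phase, unless something else is named, and a barrier is counted from the separated molecules. The step as drawn comes with a reaction energy of -63.4 kcal/mol in electronic energy between the separate, relaxed molecules of the two sides at ωB97M-V/def2-TZVP//B3LYP-D3(BJ)/def2-SVP in the gas phase. Between the frontier orbitals of the two partners, the gap from the HOMO of partner B to the LUMO of partner A at B3LYP-D3(BJ)/def2-SVP, 5.3 eV, is smaller than the gap from the HOMO of partner A to the LUMO of partner B at B3LYP-D3(BJ)/def2-SVP, 7.8 eV. What does it cost to bring the partners into the shape of the saddle point? The 8.3 kcal/mol of electronic energy to distort partner A, the 9.8 kcal/mol of electronic energy to distort partner B and the electronic interaction energy of -10.0 kcal/mol between them add up to the barrier of 8.1 kcal/mol in electronic energy above the separated molecules at B3LYP-D3(BJ)/def2-SVP in the gas phase. The height of the barrier is the last question, and the answer comes from five levels. The barrier in electronic energy above the separated molecules in the gas phase, always with the saddle point and the minima on both sides as optimised at B3LYP-D3(BJ)/def2-SVP, comes to 8.1 kcal/mol at B3LYP-D3(BJ)/def2-SVP, 8.0 kcal/mol at B3LYP-D3(BJ)/6-31G(d), 15.5 kcal/mol at M06-2X/def2-TZVP, 11.3 kcal/mol at ωB97X-D/def2-SVP and 14.9 kcal/mol at ωB97M-V/def2-TZVP. The blind forecast of 15.0 kcal/mol for the barrier in electronic energy above the separated molecules at ωB97M-V/def2-TZVP//B3LYP-D3(BJ)/def2-SVP in the gas phase was 0.1 kcal/mol too high, which counts as a hit.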